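At the reactant end of the path, the atoms that are to be joined still belong to two separate molecules. The reaction as drawn is `COC(=O)[N-:9][N+:6](C)=[CH2:5].c1coc([C:3]#[CH:8])n1>>COC(=O)[N:9]1[N:6](C)[CH2:5][CH:8]=[C:3]1c1ncco1`.

As drawn, from left to right, this step is a 1,3-dipolar cycloaddition of an azomethine imine to an alkyne.

In the first molecule, N6 carries a methyl group and a positive formal charge, and a double bond joins it to C5, a methylene end. N6 is also bonded to N9, which carries a negative formal charge and the methoxycarbonyl group. In the second molecule, a triple bond joins C3 and C8. C8 is the terminal carbon and holds a hydrogen, while C3 is attached to an oxazole ring at the carbon between its oxygen and its nitrogen.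

Reading across the arrow, two bonds form. C5-C8 joins the methylene end to the terminal alkyne carbon, and N9-C3 joins the negatively charged nitrogen to the carbon that bears the oxazole ring. C5-N6 drops to a single bond. C8-C3, a triple bond on the left, stands as a double bond on the right. C8 keeps its hydrogen, and C5 keeps both of its hydrogens.

The product contains a new five-membered ring beside the oxazole. That ring holds both nitrogens of the first molecule, one with the ester group and the other with the methyl group.

Two conventions are needed to follow the atoms along the path. Unless the sentence names something else, read every energy as electronic energy at B3LYP-D3(BJ)/def2-SVP in the gas phase and every barrier as measured from the complex of the two partners. Bond orders are Wiberg bond orders in the IAO basis and charges are IAO charges. The pairs to watch on the climb are C5 with C8 and N9 with C3. 25% of the way along the stretch of the path in which the bonds change, the electronic energy at B3LYP-D3(BJ)/def2-SVP in the gas phase lies 8.7 kcal/mol above the complex of the two partners; C5-C8 measures 2.25 Å (bond order 0.27), N9-C3 measures 2.50 Å (0.14).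

Where on the way does the transition state lie? 28% of the stretch of the path in which the bonds change lies before the transition state. Judged by how far the bond changes have come at the transition state, 23% on average (under 40% early, over 60% late), the transition state is early; the per cent of the stretch says where it lies on the way, which is another measure.

How high is that saddle point? The climb comes to a barrier that comes to 8.8 kcal/mol above the complex of the two partners, in electronic energy at B3LYP-D3(BJ)/def2-SVP in the gas phase. Beside it stands a barrier that comes to 11.8 kcal/mol above the complex of the two partners, in electronic energy at ωB97M-V/def2-TZVP//B3LYP-D3(BJ)/def2-SVP in the gas phase.

Do C5-C8 and N9-C3 change together or one after the other? Along the path C5-C8 changes before N9-C3. In numbers, C5-C8 has made half of its change by 38% of the stretch of the path in which the bonds change, and N9-C3 has made half of its change by 68% of that stretch. The path runs in one stage.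

On the far side of the saddle point, N9 and C3 are again the atoms to look at, with C5 and C8 beside them. 97% of the way along the stretch of the path in which the bonds change, the electronic energy at B3LYP-D3(BJ)/def2-SVP in the gas phase lies 40.2 kcal/mol below the complex of the two partners; C5-C8 measures 1.53 Å (bond order 0.99), N9-C3 measures 1.56 Å (0.93). The path goes on beyond the point at 97% of that stretch: the energy there is still 16.8 kcal/mol above the minimum at the product end of the path. The step has a reaction energy that comes to -57.0 kcal/mol between the minima at the two ends of the path, in electronic energy at B3LYP-D3(BJ)/def2-SVP in the gas phase.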